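`[H]/[N:1]=[C:8](/[C:9](O)=[CH:5]\C)[NH2:4]`

Both reactions move an amino group across the same carbon skeleton. In each reactant an amidine carbon, C8, carries the imine nitrogen N1 and the amino nitrogen N4, and is joined through C9 to the alkene carbon C5, which bears a methyl group. In each case C8-N4 breaks and N4-C5 forms, and the amino group ends on the carbon that carries the methyl group. C9-C5 drops to a single bond, and the bond between C8 and C9 rises to a double bond, which leaves a cumulated unit running from C9 through C8 to N1. Four of the labelled atoms, N4, C8, C9 and C5, make up the ring of the transition state, while N1 lies outside it.

The one change sits on C9. In the hydroxy member, `[H]/[N:1]=[C:8](/[C:9](O)=[CH:5]\C)[NH2:4]>>C[CH:5]([C:9](O)=[C:8]=[NH:1])[NH2:4]`, C9 bears a hydroxy group; in the hydrogen member, `[H]/[N:1]=[C:8](/[CH:9]=[CH:5]\C)[NH2:4]>>C[C@@H:5]([CH:9]=[C:8]=[NH:1])[NH2:4]`, it bears hydrogen. C9 gains and gives up no bond to nitrogen. It is the ring atom between the carbon that N4 leaves and the carbon that N4 attacks, next to both. What does a hydroxy group at this position do to the barrier? Does it alter the length of the new bond at the saddle point, the length of the old one, or the energy of the product?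

The convention for energies comes before any value: unless something else is named, an energy here is an electronic energy at ωB97M-V/def2-TZVP on geometries from B3LYP-D3(BJ)/def2-SVP in the gas phase, and a barrier is counted from the minimum at the reactant end of the path. For the pair, going from the hydrogen member to the hydroxy member raises the barrier in electronic energy above the minimum at the reactant end of the path at ωB97M-V/def2-TZVP//B3LYP-D3(BJ)/def2-SVP in the gas phase by 10.5 kcal/mol, from 66.8 kcal/mol to 77.3 kcal/mol.

The transition states are taken next, one bond at a time. C5 is joined directly to the substituted carbon and receives the nitrogen, and the forming bond is the natural place to begin. According to the optimised structures, N4-C5 at the transition state of the hydroxy member, 1.84 Å, is shorter than that bond at the transition state of the hydrogen member, 1.88 Å. Within the hydroxy member, C8-N4 at the transition state of the hydroxy member, 1.52 Å, is shorter than N4-C5, 1.84 Å. Within the hydrogen member, N4-C5 at the transition state of the hydrogen member, 1.88 Å, is longer than C8-N4, 1.54 Å.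

How far has each bond come at these distances? Here by bond order is meant the Wiberg bond order in the IAO basis, at B3LYP-D3(BJ)/def2-SVP. By that count, at the transition state of the hydroxy member, C8-N4 is less advanced than N4-C5. Likewise, at the transition state of the hydrogen member, C8-N4 is less advanced than N4-C5. Set side by side, the two members are about the same in the C8-N4 distance, the mean share of their change in bond order that the two forming and breaking bonds have made and the synchronicity, all at the transition state.

Where does each step end? In the products the hydroxy group stands on the terminal carbon of the cumulated unit, where the other member has hydrogen. For the two end points, the reaction energy in electronic energy between the minima at the two ends of the path at ωB97M-V/def2-TZVP//B3LYP-D3(BJ)/def2-SVP in the gas phase for the hydroxy member, 31.1 kcal/mol, is higher than that for the hydrogen member, 17.8 kcal/mol.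

One further check uses the level at which the geometries themselves were optimised. There the hydroxy member has a barrier of 78.6 kcal/mol in electronic energy above the minimum at the reactant end of the path at B3LYP-D3(BJ)/def2-SVP in the gas phase for the hydroxy member. The hydrogen member has a barrier of 67.1 kcal/mol in electronic energy above the minimum at the reactant end of the path at B3LYP-D3(BJ)/def2-SVP in the gas phase for the hydrogen member.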